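Let us begin with what the forecaster has on the board: the two structures, the bonds that change, the level, the medium and the questions put to it. It sees no number from the calculation, neither a length nor an energy. We write the step as it was given: `CC(C)/[CH:9]=[S+:6]/[O-:3].C/[CH:4]=[CH:8]/c1ccoc1>>CC(C)[C@H:9]1[S:6][O:3][C@H:8](c2ccoc2)[C@H:4]1C`. The step drawn here, read from left to right, is a 1,3-dipolar cycloaddition of a sulfine (a thiocarbonyl oxide) to an alkene. Partner A is `CC(C)/[CH:9]=[S+:6]/[O-:3]`, which bears O3, S6 and C9, and partner B is `C/[CH:4]=[CH:8]/c1ccoc1`, which bears C4 and C8.

We read the drawing atom by atom. C9 carries the isopropyl group and is doubly bonded to S6, and S6 stands between C9 and O3. On the other molecule, C4 carries the methyl group and C8 carries the furan ring. The new bonds are C9-C4 and O3-C8, and they close a five-membered ring of C9, S6, O3, C8 and C4. The drawn double bonds C9-S6 and C4-C8 each drop to a single bond.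

The forecaster reasoned that the two new bonds would not form in step. It reasoned that C9 should be the more nucleophilic and more accessible end of the dipole (probably a mistake, since the nucleophilic end of a sulfine is usually the oxygen), and that the polarized sulfur-oxygen bond would restrain the oxygen end. The forecaster pictured C4 as the more electron-rich carbon of the alkene, and it thought that C8 would tolerate partial cationic character because the furyl group could delocalize positive charge. The forecaster concluded that this pairing would put the C9-C4 contact in front and leave the O3-C8 contact trailing. The forecaster judged the sulfine a reactive dipole and the alkene a reasonable match for it, and it reasoned from there to a figure for the barrier. The forecaster reasoned that the leading bond would be moderately advanced and that the trailing bond would still be long, and it concluded that the transition state would be central.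

Now we go to the optimised structure and take the carbon-carbon contact. The saddle point has a C9-C4 distance of 2.11 Å at the transition state. The forecast of 2.15 Å for C9-C4 was 0.04 Å too long, which counts as a hit. The carbon-oxygen contact is the next thing on the board. Here the calculation has an O3-C8 distance of 2.35 Å. The forecast of 2.45 Å for O3-C8 was 0.10 Å too long, which counts as a hit. For scale, the closed ring has a C9-C4 distance of 1.54 Å at the product end of the path and an O3-C8 distance of 1.42 Å.

We need a measure for the next question: bond orders are Wiberg bond orders in the IAO basis and charges are IAO charges, at B3LYP-D3(BJ)/def2-SVP. The new bonds show C9-C4 with a bond order of 0.46 at the transition state and O3-C8 with a bond order of 0.25. Inside the old framework we find C9-S6 with a bond order of 1.25, C4-C8 with a bond order of 1.42 and S6-O3 with a bond order of 1.15. On a scale of progress, C9-C4 stands at 46% of its change in bond order, and O3-C8 stands at 25% of its change in bond order. On average the two forming bonds stand at 36% of their change in bond order. The blind forecast that the transition state would be central does not hold: the transition state is early.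

Let us look at what passes between the molecules. Among the frontier orbitals we compare the two crossings: the gap from the HOMO of partner A to the LUMO of partner B at B3LYP-D3(BJ)/def2-SVP, 6.3 eV, is larger than the gap from the HOMO of partner B to the LUMO of partner A at B3LYP-D3(BJ)/def2-SVP, 3.9 eV. The charges give partner B has given up 0.15 e of charge at the transition state, and partner A has taken up 0.15 e of charge at the transition state.

Energies come next, and we fix the convention: the level is ωB97X-D/def2-TZVP//B3LYP-D3(BJ)/def2-SVP in the gas phase and the energies are given in electronic energy, unless something else is named; a barrier is counted from the complex of the two partners. The transition state computed for this step is the endo one. Endo and exo go by the alkene's methyl group here, and not by its aryl group. We start with the two ends of the path, where the calculation gives a -22.1 kcal/mol reaction energy in electronic energy between the minima at the two ends of the path at ωB97X-D/def2-TZVP//B3LYP-D3(BJ)/def2-SVP in the gas phase. Reaching the saddle-point geometry costs each molecule energy: the electronic distortion energy of partner A at B3LYP-D3(BJ)/def2-SVP in the gas phase, 16.1 kcal/mol, is larger than that of partner B, 9.4 kcal/mol. Once distorted, the two meet with an electronic interaction energy of -18.0 kcal/mol between the two distorted partners at the transition state at B3LYP-D3(BJ)/def2-SVP in the gas phase. The 16.1 kcal/mol of electronic energy to distort partner A, the 9.4 kcal/mol of electronic energy to distort partner B and the electronic interaction energy of -18.0 kcal/mol between them add up to the barrier of 7.5 kcal/mol in electronic energy above the separated molecules at B3LYP-D3(BJ)/def2-SVP in the gas phase. For the last question we go back to the complex, and the computed climb is a barrier of 27.2 kcal/mol in electronic energy above the complex of the two partners at ωB97X-D/def2-TZVP//B3LYP-D3(BJ)/def2-SVP in the gas phase. The blind forecast of 18.0 kcal/mol for the barrier in electronic energy above the complex of the two partners at ωB97X-D/def2-TZVP//B3LYP-D3(BJ)/def2-SVP in the gas phase was 9.2 kcal/mol too low.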